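`C[CH:7]=[C:6]=O.Fc1cc(F)cc([CH:4]=[O:2])c1`

The question is what happens to the addition of a ketene to the aldehyde `[O:2]=[CH:4]c1cc(F)cc(F)c1` when the group on C7 is changed from methyl to fluoro. As drawn, the ketene `C[CH:7]=[C:6]=O` carries a methyl group on C7, and the ketene `O=[C:6]=[CH:7]F` carries a fluorine on that atom. The changed group therefore sits directly on an atom that gains a bond: C7-C4 forms, and C6-O2 forms in the same step. C6 is the neighbour of C7 and bears the ketene oxygen. C7-C6 drops to a single bond, and C4-O2 drops to a single bond. The product of each member holds a four-membered ring. Both members share the aldehyde, with its two ring fluorines.

The forecaster reasoned that the barrier would be set mainly by how electrophilic C6 would be and how willing O2 would be to donate. It reasoned that the ring fluorines would make O2 a reluctant donor. That should put the weight on the ketene. A fluorine on C7 should lower the empty orbital centred on C6 and make the ketene a better acceptor. A methyl group on C7 should raise that orbital and make C6 less inviting. The forecaster therefore expected the fluoro member to have the lower barrier, and it guessed a figure for the gap.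

Energies are given in electronic energy at ωB97M-V/def2-TZVP//B3LYP-D3(BJ)/def2-SVP in the gas phase, unless something else is named, and a barrier is counted from the separated molecules. The blind forecast that the fluoro member would have the lower barrier holds: the barrier in electronic energy above the separated molecules at ωB97M-V/def2-TZVP//B3LYP-D3(BJ)/def2-SVP in the gas phase for the methyl member, 22.7 kcal/mol, is higher than that for the fluoro member, 11.3 kcal/mol. On the size of the gap, the blind forecast of 3.0 kcal/mol for the gap by which the fluoro member would lie below the other, both barriers taken in electronic energy above the separated molecules at ωB97M-V/def2-TZVP//B3LYP-D3(BJ)/def2-SVP in the gas phase, came out 8.4 kcal/mol too small. Stated from one member to the other, the barrier in electronic energy above the separated molecules at ωB97M-V/def2-TZVP//B3LYP-D3(BJ)/def2-SVP in the gas phase of the methyl member lies 11.4 kcal/mol above that of the fluoro member. The geometry level gives its own pair of values: the barrier in electronic energy above the separated molecules at B3LYP-D3(BJ)/def2-SVP in the gas phase for the fluoro member, 5.9 kcal/mol, is lower than that for the methyl member, 16.1 kcal/mol.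

How far has each new bond come at the transition state? By bond order is meant the Wiberg bond order in the IAO basis, at B3LYP-D3(BJ)/def2-SVP. The group stands on C7. The bond to ask about next is C7-C4. For this bond, the share of its change in bond order that C7-C4 has made at the transition state of the fluoro member, 19%, is smaller than that at the transition state of the methyl member, 25%. Then comes the bond at the neighbouring atom C6. Here the share of its change in bond order that C6-O2 has made at the transition state of the fluoro member, 40%, is smaller than that at the transition state of the methyl member, 54%. Within the methyl member, at the transition state of the methyl member, C7-C4 is less advanced than C6-O2. How evenly do the two bonds change? On this question, the synchronicity at the transition state of the fluoro member, 0.63, and that at the transition state of the methyl member, 0.64, are about the same. Where on the path does the saddle point lie? Here the transition state is early in both members. And where does the step end? For the finished ring, the reaction energy in electronic energy between the separate, relaxed molecules of the two sides at ωB97M-V/def2-TZVP//B3LYP-D3(BJ)/def2-SVP in the gas phase for the fluoro member, -42.1 kcal/mol, is lower than that for the methyl member, -32.4 kcal/mol. Looking at both new bonds as a pair, the mean share of their change in bond order that the two forming bonds have made at the transition state of the fluoro member, 29%, is smaller than that at the transition state of the methyl member, 40%.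

Does the share of bond change at the transition state go along with the barrier here?

In this pair the lower barrier in electronic energy above the separated molecules at ωB97M-V/def2-TZVP//B3LYP-D3(BJ)/def2-SVP in the gas phase goes with the smaller mean share of their change in bond order that the two forming bonds have made at the transition state.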